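In the first molecule, `[CH2:2]=[N+:1]([O-:3])CC`, an ethyl group sits on the positively charged nitrogen N1, which also carries the methylene end C2 and the negatively charged oxygen O3. In the second molecule, `CN(C)/[CH:8]=[CH:7]/C#N`, C8 bears a dimethylamino group and C7 bears a cyano group. With its labels, the step is `CC[N+:1](=[CH2:2])[O-:3].CN(C)/[CH:8]=[CH:7]/C#N>>CC[N:1]1[CH2:2][C@@H:8](N(C)C)[C@H:7](C#N)[O:3]1`. The step drawn here, read from left to right, is a 1,3-dipolar cycloaddition of a nitrone to an alkene. The new bonds are C2-C8 and O3-C7, and N1, C2, C8, C7 and O3 end up in one ring of five atoms. C2-N1 and C8-C7 each drop to a single bond.

The forecaster reasoned that the dimethylamino group on C8 and the cyano group on C7 polarized the double bond strongly. The forecaster mistook the drawn pairing, which in fact joins the nitrone's nucleophilic O3 to the alkene's nucleophilic C7, for a well-matched one that should gain a great deal of charge-transfer stabilization at the transition state. On that premise, the stabilization should lower the barrier below that of a plain alkene. The forecaster reasoned that pi bonds would give way to sigma bonds in the new ring. The lost stabilization of the nitrone and the lost conjugation of the alkene should reduce the energy released. The step should still run downhill.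

The setting, unless another is named: electronic energy, ωB97M-V/def2-TZVP//B3LYP-D3(BJ)/def2-SVP, the gas phase, with a barrier measured from the separated molecules. The saddle point is the endo one, with the cyano group as reference group, and its reacting atoms form a ring of five atoms. The calculation arrives at a barrier that comes to 22.2 kcal/mol above the separated molecules, in electronic energy at ωB97M-V/def2-TZVP//B3LYP-D3(BJ)/def2-SVP in the gas phase. As to the height of the climb, the blind forecast of 12.0 kcal/mol for the barrier in electronic energy above the separated molecules at ωB97M-V/def2-TZVP//B3LYP-D3(BJ)/def2-SVP in the gas phase was 10.2 kcal/mol too low.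

The next question is what other levels make of the same structures. On the geometries optimised at B3LYP-D3(BJ)/def2-SVP, the saddle point's and those of the minima on both sides, the barrier in electronic energy above the separated molecules in the gas phase comes to 16.8 kcal/mol at B3LYP-D3(BJ)/def2-SVP, 24.4 kcal/mol at B3LYP/6-31G(d), 22.8 kcal/mol at B3LYP-D3(BJ)/def2-TZVP, 21.6 kcal/mol at ωB97X-D/6-311+G(d,p) and 22.2 kcal/mol at ωB97M-V/def2-TZVP. Three comparisons start from the geometry's own level. In the first, in electronic energy in the gas phase, the change from B3LYP-D3(BJ)/def2-SVP to B3LYP/6-31G(d)//B3LYP-D3(BJ)/def2-SVP raises the barrier, counted from the separated molecules, by 7.6 kcal/mol. In the second, in electronic energy in the gas phase, the change from B3LYP-D3(BJ)/def2-SVP to B3LYP-D3(BJ)/def2-TZVP//B3LYP-D3(BJ)/def2-SVP raises the barrier, counted from the separated molecules, by 6.0 kcal/mol. In the third, in electronic energy in the gas phase, the change from B3LYP-D3(BJ)/def2-SVP to ωB97X-D/6-311+G(d,p)//B3LYP-D3(BJ)/def2-SVP raises the barrier, counted from the separated molecules, by 4.8 kcal/mol.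

Four continuum treatments of a solvent come last. The barrier, counted from the separated molecules, rises by 5.3 kcal/mol on the way from the gas phase into a conductor-like polarizable continuum model of acetonitrile, at B3LYP-D3(BJ)/def2-SVP, in electronic energy, and the barrier, counted from the separated molecules, rises by 4.5 kcal/mol on the way from the gas phase into the SMD (solvation model based on density) continuum model of acetonitrile, at B3LYP-D3(BJ)/def2-SVP, in electronic energy. With the second solvent, the barrier, counted from the separated molecules, rises by 2.9 kcal/mol on the way from the gas phase into a conductor-like polarizable continuum model of toluene, at B3LYP-D3(BJ)/def2-SVP, in electronic energy, and the barrier, counted from the separated molecules, rises by 3.3 kcal/mol on the way from the gas phase into the SMD (solvation model based on density) continuum model of toluene, at B3LYP-D3(BJ)/def2-SVP, in electronic energy.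

The path leads on to the ring. The step ends with a reaction energy of -10.6 kcal/mol between the minima at the two ends of the path, in electronic energy at ωB97M-V/def2-TZVP//B3LYP-D3(BJ)/def2-SVP in the gas phase. The geometry's own level gives a reaction energy of -1.1 kcal/mol between the minima at the two ends of the path, in electronic energy at B3LYP-D3(BJ)/def2-SVP in the gas phase. The separate molecules yield a reaction energy of -19.6 kcal/mol between the separate, relaxed molecules of the two sides, in electronic energy at ωB97M-V/def2-TZVP//B3LYP-D3(BJ)/def2-SVP in the gas phase. The blind forecast of -26.0 kcal/mol for the reaction energy in electronic energy between the separate, relaxed molecules of the two sides at ωB97M-V/def2-TZVP//B3LYP-D3(BJ)/def2-SVP in the gas phase was 6.4 kcal/mol too low.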